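Question: how high is the barrier of each of two computed reactions in five kinds of energy, from electronic energy to free energy, and what do the two sets of numbers show side by side?

Answer. The first reaction is `O=[CH:5][NH:1]N[C:7](=O)[OH:2]>>O=[CH:5][OH:2].O=[C:7]1N[NH:1]1` and the second reaction is `C[n:4]1[n:3][c:12]([CH3:8])[cH:9][cH:13]1>>C[N:4]=[CH:13][CH:9]=[C:12]=[N:3][CH3:8]`.

The first reaction starts from one open-chain molecule, `O=[CH:5][NH:1]N[C:7](=O)[OH:2]`. Its backbone is a pair of nitrogen atoms joined by a single bond, each carrying one hydrogen. N1 bears a formyl group, whose carbon is C5. The unlabelled nitrogen bears a carboxylic acid group, whose carbon is C7 and whose hydroxyl oxygen is O2. Two bonds form and two bonds break. N1-C7 forms, and a three-membered ring closes out of N1, the unlabelled nitrogen and C7. C7-O2 breaks and C5-O2 forms, and the hydroxyl group, its hydrogen included, passes from the acid carbon to the formyl carbon. N1-C5 breaks, and the formyl carbon is cut loose from its nitrogen. At the transition state the reacting atoms N1, C7, O2 and C5 form a ring of four atoms. At the end there are two things that were absent at the start: formic acid, `O=[CH:5][OH:2]`, and a small cyclic molecule, `O=[C:7]1N[NH:1]1`, whose ring holds the two nitrogens and a carbonyl carbon. The nitrogen-nitrogen bond is present on both sides of the arrow. How high is the barrier to this exchange of partners?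

All barriers here stand at ωB97M-V/def2-TZVP on geometries from B3LYP-D3(BJ)/def2-SVP in the gas phase; each barrier is counted from the minimum at the reactant end of the path. Zero-point and thermal terms come from the frequencies at B3LYP-D3(BJ)/def2-SVP, at 298.15 K. From electronic energy to free energy, the first reaction's barrier in kcal/mol reads 91.6, 89.0 (zero-point energy added), 88.5 (enthalpy), 90.2 (free energy, harmonic, 1 atm), 89.9 (free energy, low modes after Grimme, 1 M).

The second reaction also starts from one molecule, `C[n:4]1[n:3][c:12]([CH3:8])[cH:9][cH:13]1`. It is a pyrazole: a five-membered ring made of N4, N3, C12, C9 and C13. N4 bears an unlabelled methyl group, C12 bears the methyl group whose carbon is C8, and C9 and C13 carry one hydrogen each. One bond forms and two bonds break. N4-N3 breaks, and the ring opens between its two nitrogens. C12-C8 breaks and C8-N3 forms, and the methyl group passes from the ring carbon to the nitrogen next to it. Along the chain that remains, N4-C13 gains double-bond character, C13-C9 drops to a single bond, and both C9-C12 and C12-N3 gain double-bond character. The product is `C[N:4]=[CH:13][CH:9]=[C:12]=[N:3][CH3:8]`, an open chain with a methyl group on the nitrogen at each end. C12 now stands between two double bonds, one to C9 and one to N3, and at the other end N4 is doubly bonded to C13. What was absent at the start is this pair of cumulated double bonds; what is gone is the ring. How high is the barrier here?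

From electronic energy to free energy, the second reaction's barrier in kcal/mol reads 92.0, 87.7 (zero-point energy added), 88.2 (enthalpy), 87.7 (free energy, harmonic, 1 atm), 87.2 (free energy, low modes after Grimme, 1 M).

Now the two side by side, read off the drawings. Both starting molecules hold two nitrogen atoms bonded to each other. In the first reaction that bond stays and ends inside a new ring; in the second reaction it is the bond whose loss opens the ring. In both, a group leaves a carbon atom and ends on another atom: a hydroxyl group goes from carbon to carbon in the first reaction, a methyl group from carbon to nitrogen in the second reaction. The first reaction begins with a chain that holds three oxygen atoms and closes a ring; the second reaction begins with a ring that holds no oxygen at all and ends with a chain. The two differ in much, then. On the count of molecules and on the part of hydrogen, the first reaction turns one molecule into two, the second reaction one into one; in neither is a hydrogen among the atoms whose bonds form or break.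

What does zero-point energy do to each barrier? In the calculation, adding zero-point energy moves the second reaction's barrier by -4.3 kcal/mol and the first reaction's by -2.6 kcal/mol: the second reaction's step is the lower by 1.7 kcal/mol. And the step from enthalpy to free energy? There, going from enthalpy to free energy (harmonic, 1 atm) moves the first reaction's barrier by +1.7 kcal/mol and the second reaction's by -0.5 kcal/mol: the first reaction's step is the higher by 2.2 kcal/mol.

Where does each zero-point step stand among many computed reactions of its own kind? On that scale, the first reaction's zero-point step, -2.6 kcal/mol, lies between the first and the last tenth of the 1,593 computed reactions in which one molecule ends as more: median -4.2 kcal/mol, first and last tenth -6.1 kcal/mol and -2.3 kcal/mol. -4.3 kcal/mol is the second reaction's zero-point step; the 5,426 computed reactions in which one molecule stays one have a median of -2.2 kcal/mol, with the first tenth at -3.9 kcal/mol and the last at -0.9 kcal/mol: it lies below the first.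

What does the change of standard state do? From 1 atm to 1 M neither free-energy barrier moves: in each reaction one species becomes one saddle point. Which barrier stands where at the two ends of the series? By the computed values, the two barriers, within 1.0 kcal/mol of each other in electronic energy, lie 2.7 kcal/mol apart in free energy (low modes after Grimme, 1 M), the first reaction's the higher. Does this pair go with the run of such pairs in its zero-point steps? Here, against the run of pairs of this kind, of which 66 in 100 show it, the reaction whose molecule ends as more does not have the lower zero-point step.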